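`CCSc1ccc(-c2ccccn2)c2c1[C:5](=[O:4])CCC2.[RuH:3]<-1<-2<-3<-4<-56(<-[NH:1](CC[O]6)C)<-[c]6([cH]1[c]2(C)[cH]5[c]3([cH]64)C)C`

This tetralone holds its ketone in the six-membered ring fused to a benzene ring, with C5 bonded to that benzene ring beside the carbon bearing an ethylthio group, and a pyridyl group sits on the same benzene ring; C5 and O4 are bound to no metal atom. Here are the tetralone and the ruthenium hydride complex: `CCSc1ccc(-c2ccccn2)c2c1[C:5](=[O:4])CCC2.[RuH:3]<-1<-2<-3<-4<-56(<-[NH:1](CC[O]6)C)<-[c]6([cH]1[c]2(C)[cH]5[c]3([cH]64)C)C>>CCSc1ccc(-c2ccccn2)c2c1[C@H:5]([OH:4])CCC2.[Ru:3]<-1<-2<-3<-4<-56([N:1](C)CC[O]6)<-[cH]6[c]5([cH]4[c]3([cH]1[c]26C)C)C`

You asked what barrier this reduction faces. What does the metal hold? In the starting complex Ru3 bears mesitylene and an amino alkoxide. The same metal also carries the hydride H3, and the amine nitrogen N1 of the chelate carries H1. The step is the reduction of a carbonyl group by a ruthenium hydride and the amine bound beside it. As the drawing has it, C5-H3 and O4-H1 form while Ru3-H3 and N1-H1 break. OrbMol v2 (a neural network potential) produced energies and geometries. At the start and at the end the two molecules lie together as one complex.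

The forecaster had the drawing, the kind of step, the method and a note on the starting form, but no number. The forecaster judged that the chelate and the electron-rich mesitylene made H3 strongly hydridic and that N1-H1 was a fairly acidic partner, and it expected a concerted outer-sphere transfer through a six-membered ring of Ru3, H3, C5, O4, H1 and N1, with the ketone never touching the metal. It reasoned that O4 would take up H1 early and strongly, with the proton running alongside or slightly behind the hydride in a highly asynchronous saddle point. It judged the barrier modest, counted from an encounter complex in which the carbonyl probably already held a hydrogen bond to N1-H1, with aryl conjugation dulling C5, the ethylthio group adding crowding and electron donation, and the remote pyridyl withdrawing only slightly. It expected a mildly uphill step, reasoning that the product lost the aryl-carbonyl conjugation and left an unsaturated metal centre, only partly repaid by donation from nitrogen and the alkoxide, while the new alcohol kept a hydrogen bond and the thioether region lost a little strain. At the transition state it expected Ru3-H3 stretched only modestly and C5-H3 still long, as in an early hydride transfer.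

Now the calculation, starting with the hydride. C5-H3 comes to 1.20 Å at the transition state; on C5-H3 at the transition state the forecaster said 1.55 Å, which is 0.35 Å too long. Ru3-H3 is 1.98 Å at the saddle point; the guess for Ru3-H3 at the saddle, 1.73 Å, was 0.25 Å too short. Next comes the proton. N1-H1 is 1.19 Å in the transition state, and at the transition state O4-H1 reads 1.33 Å. At the saddle point the hydride lies nearer to carbon than to the metal but still bridges both, and the proton is on the move. The angle Ru3-H3-C5 measures 148° in the transition state, and at the saddle point the angle N1-H1-O4 comes to 172°. At the transition state O4-C5 is 1.34 Å, and at the saddle point Ru3-N1 is 2.10 Å. No bond lengths are given for the start and the end, as too few were checked. A stop on the way, at an ion pair in which only the hydride has moved, is not ruled out by this method, and it would mean a second saddle point.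

OrbMol v2 imitates ωB97M-V/def2-TZVPD; a small network taught at this level on like steps corrected the electronic energies. Electronic energies hold no zero-point energy, while a hydrogen moves in this step. Counting starts at the starting minimum, in gas-phase electronic energy. Your answer is a barrier of 18.2 kcal/mol. The barrier counts from a single arrangement and conformer of the partners, and a lower one may exist. For the barrier the forecast came to 8.0 kcal/mol, 10.2 kcal/mol too low. The second minimum sits 7.2 kcal/mol above the first. That leaves 11.0 kcal/mol for the reverse step. On the end minus the start the forecaster offered 3.0 kcal/mol, which is 4.2 kcal/mol too low.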